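The methoxycarbonyl member: `CC(C)[C:5](C)=[C:7]=O.COC(=O)[CH:3]=[O:9]>>COC(=O)[C@@H:3]1[C@:5](C)(C(C)C)[C:7](=O)[O:9]1`. The isopropyl member: `CC(C)[C:5](C)=[C:7]=O.CC(C)[CH:3]=[O:9]>>CC(C)[C@:5]1(C)[C:7](=O)[O:9][C@@H:3]1C(C)C`. The two reactions drawn here belong to one class: read from left to right, each is a [2+2] cycloaddition of a ketene with a carbonyl compound to a beta-lactone.

Same in both: the ketene. Its C5 carries a methyl and an isopropyl group and is double-bonded to C7, and C7 is double-bonded to its oxygen. The partner in both is an aldehyde, with C3 double-bonded to O9 and carrying one hydrogen. Two bonds form in both reactions: C5-C3, from the substituted ketene carbon to the aldehyde carbon, and C7-O9, from the central ketene carbon to the aldehyde oxygen. C5-C7 drops to a single bond, and so does C3-O9. The one group that is changed is the non-hydrogen substituent on C3. The methoxycarbonyl member has a methoxycarbonyl group there, an ester attached to C3 through its carbonyl carbon; the isopropyl member has an isopropyl group there, attached through its central carbon. Either way, the group sits directly on a reacting atom, one that takes on the new bond C5-C3. Each product is a beta-lactone, a four-membered ring of three carbons and one oxygen. In both products, C5 keeps its methyl and isopropyl groups, C7 is the lactone carbonyl carbon, and C3 keeps its hydrogen and the changed group.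

Either member's barrier starts from the separated molecules; the numbers compared are electronic energies in the gas phase; two barriers that lie 1.0 kcal/mol or less apart count as too close to call; both levels use one set of geometries, optimised at B3LYP-D3(BJ)/def2-SVP. At B3LYP/def2-SVP one finds a barrier of 27.4 kcal/mol for the methoxycarbonyl member and of 30.3 kcal/mol for the isopropyl member, a gap of 2.9 kcal/mol with the methoxycarbonyl member as the lower. For the methoxycarbonyl member the barrier at B3LYP-D3(BJ)/def2-SVP is 18.4 kcal/mol, for the isopropyl member it is 22.9 kcal/mol; between the two lies a gap of 4.5 kcal/mol, the methoxycarbonyl member being the lower. The barriers move by -9.0 kcal/mol for the methoxycarbonyl member and by -7.4 kcal/mol for the isopropyl member between B3LYP/def2-SVP and B3LYP-D3(BJ)/def2-SVP; taken as the isopropyl member's barrier less the methoxycarbonyl member's, the gap is +2.9 kcal/mol at B3LYP/def2-SVP and +4.5 kcal/mol at B3LYP-D3(BJ)/def2-SVP, a move of 1.6 kcal/mol. Over 461 counted pairs, made of 357 reactions of this class, a gap moves by 0.7 kcal/mol in the median where a barrier moves by 5.6 kcal/mol (sizes alone), and by 1.4 kcal/mol or less in eight pairs of ten; 356 of the pairs have a gap that is called at B3LYP/def2-SVP: at B3LYP-D3(BJ)/def2-SVP the order is kept in 318 of these, turned round in 1 and too close to call in 37; this pair is one of those counted. With a further pair of the class in view, the estimate of the gap at B3LYP-D3(BJ)/def2-SVP is the gap at B3LYP/def2-SVP, to within 1.4 kcal/mol in eight cases of ten; a barrier by itself moves by 5.6 kcal/mol in the median, at least twice as far as a gap (0.7 kcal/mol); these numbers leave aside how near either level comes to the truth. This pair's gap moves by 1.6 kcal/mol, beyond the allowance of 1.4 kcal/mol; and the order stands: the lower barrier is the methoxycarbonyl member's at B3LYP/def2-SVP and at B3LYP-D3(BJ)/def2-SVP.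

How often such an estimate holds was counted on some computed cases of the class; for further cases it may hold less often.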